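Which bonds change, and between which labelled atoms, in the step `CC[S:5][O:3][CH2:6][C:4]#[C:1]C>>CC[S@:5]([C:1](C)=[C:4]=[CH2:6])=[O:3]`? The reactant `C[C:1]#[C:4][CH2:6][O:3][S:5]CC` is an open chain: an ethyl group sits on S5, S5 is single-bonded to O3, O3 to the methylene carbon C6, and C6 to the alkyne carbon C4, whose triple bond runs to C1, the carbon that bears a methyl group. The step drawn here, read from left to right, is a [2,3]-sigmatropic rearrangement of a propargylic sulfenate to an allenyl sulfoxide. The product `[CH2:6]=[C:4]=[C:1](C)[S@:5](=[O:3])CC` is a sulfoxide at S5, which carries the ethyl group, O3 and C1, and it holds an allene unit running from C1 through C4 to the terminal methylene carbon C6, with the methyl group on C1. S5 is drawn as a stereocentre with one defined configuration. C1-S5 forms as the new bond, and C6-O3 breaks. O3-S5 rises to a double bond, C4-C6 rises to a double bond, and C1-C4 drops to a double bond. At the transition state the reacting atoms form a ring of five atoms. All energies are electronic energies in the gas phase; each reaction energy is taken between the reactant and the product, each at its lowest located minimum; one set of geometries, optimised at B3LYP-D3(BJ)/def2-SVP, serves both levels. For this step the calculation gives a reaction energy of 6.4 kcal/mol at B3LYP-D3(BJ)/def2-SVP and of -5.0 kcal/mol at B3LYP-D3(BJ)/def2-TZVP: the reaction energy shifts by -11.4 kcal/mol; so the reaction energy changes sign with the level. Within the class, over 89 counted steps, shifts run from -12.8 kcal/mol to -11.3 kcal/mol in eight cases of ten, with a median of -11.8 kcal/mol; this step is among those counted and lies inside that span. On a further step of the class, the estimate of the reaction energy at B3LYP-D3(BJ)/def2-TZVP is the value at B3LYP-D3(BJ)/def2-SVP less 11.8 kcal/mol, give or take 1.0 kcal/mol, that span's farthest reach from its median; that margin is on the change of level alone. This step by the rule: 6.4 kcal/mol less 11.8 kcal/mol comes to -5.4 kcal/mol, against -5.0 kcal/mol at B3LYP-D3(BJ)/def2-TZVP; the two values lie 0.4 kcal/mol apart, inside the margin.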